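`c1ccc([N-:3][N+:5]#[CH:7])cc1.CO[CH:8]=[CH2:4]`

Start with what has to be made, and keep your eye on the labels: C7-C8 and N3-C4 are the two bonds that form in this reaction, `c1ccc([N-:3][N+:5]#[CH:7])cc1.CO[CH:8]=[CH2:4]>>CO[C@@H:8]1[CH:7]=[N:5][N:3](c2ccccc2)[CH2:4]1`. As drawn, from left to right, this step is a 1,3-dipolar cycloaddition of a nitrile imine to an alkene.

Read the left-hand side with me. One molecule holds a chain of three heavy atoms, C7, N5 and N3, with a phenyl ring on N3. You see a formal positive charge on N5 and a formal negative charge on N3, and C7 carries one hydrogen and is joined to N5 by a triple bond. The other molecule holds the alkene unit of C8 and C4, with a methoxy group on C8 and a methylene end at C4.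

Now the right-hand side. C7 binds C8 and N3 binds C4, so a ring closes: C8, C7, N5, N3 and C4 make a five-membered ring. Each new bond joins one end of the three-atom chain to one end of the alkene unit. C8-C4 drops to a single bond, and C7-N5 is drawn as a double bond in the ring, where the left-hand side draws it triple. No bond is drawn as breaking outright. N3 keeps its phenyl ring, C8 keeps its methoxy group and is now a stereocentre, and the formal charges are gone from the drawing.

Three things stay open for you: where the transition state lies, how high it stands, and how far the forming bonds have come there. Keep two conventions in mind for the walk. Unless something else is named, an energy here is an electronic energy at B3LYP-D3(BJ)/def2-SVP in the gas phase and a barrier is counted from the complex of the two partners. Likewise, bond orders are Wiberg bond orders in the IAO basis and charges are IAO charges.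

Set off from the reactant end and watch the atom pairs C7 and C8, N3 and C4. Once 25% of the stretch of the path in which the bonds change lies behind, the electronic energy at B3LYP-D3(BJ)/def2-SVP in the gas phase has come to 12.8 kcal/mol above the complex of the two partners; C7-C8 measures 2.32 Å (bond order 0.22), N3-C4 measures 2.47 Å (0.16).

Where does the transition state lie? 31% of the stretch of the path in which the bonds change lies before the transition state. How high does it stand? The calculation gives a barrier of 13.2 kcal/mol at B3LYP-D3(BJ)/def2-SVP in the gas phase, in electronic energy, above the complex of the two partners. Alongside stands a barrier of 15.8 kcal/mol at ωB97M-V/def2-TZVP//B3LYP-D3(BJ)/def2-SVP in the gas phase, in electronic energy, above the complex of the two partners. How far have the forming bonds come at that saddle point? The two forming bonds have made 26% of their change in bond order at the transition state, on average: by that measure (under 40% early, over 60% late) it is early; where it lies on the way, in per cent of the stretch, is another measure. The path has a single stage.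

Go on along the path and look again at C7-C8 and N3-C4. Once 99% of the stretch of the path in which the bonds change lies behind, the electronic energy at B3LYP-D3(BJ)/def2-SVP in the gas phase has come to 35.8 kcal/mol below the complex of the two partners; C7-C8 measures 1.53 Å (bond order 0.97), N3-C4 measures 1.66 Å (0.89). The path goes on beyond the point at 99% of that stretch: the energy there is still 16.6 kcal/mol above the minimum at the product end of the path. For the whole step the calculation finds a -52.4 kcal/mol reaction energy at B3LYP-D3(BJ)/def2-SVP in the gas phase, in electronic energy, between the minima at the two ends of the path.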